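We have this on the board: `C[C:8](O)([CH:6]=O)[C:5](C)(C)[OH:4]>>C[C:8](O)=[C:5](C)C.O=[CH:6][OH:4]`. Let us read the left side slowly. C8 carries a methyl group and a hydroxyl group, and it is bonded to the aldehyde carbon C6. Its neighbour C5 carries two methyl groups and the hydroxyl oxygen O4. So two carbons that each bear a hydroxyl group sit side by side, and the aldehyde group hangs on one of them. On the right side we find two molecules. The structure `C[C:5](C)=[C:8](C)O` keeps C8 and C5 with their groups, and the hydroxyl group stays on C8. The structure `O=[CH:6][OH:4]` holds C6 with its carbonyl oxygen, now joined to O4, and O4 brings its hydrogen along.

The bookkeeping comes next. C6-O4 forms. C8-C6 breaks, and C5-O4 breaks. C8-C5 rises to a double bond. That makes one bond formed and two bonds broken, and no hydrogen changes its partner anywhere in the drawing. The reacting atoms O4, C6, C8 and C5 form a ring of four atoms at the transition state.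

What might happen, looking at these drawings alone? The forecaster reasoned that the aldehyde carbon C6 would be a good electrophile. It reasoned that O4 would begin bonding to C6 first and that the carbonyl oxygen would accept the developing charge. The forecaster argued that C8-C6 should loosen only once that contact was established. The forecaster pictured a path in two stages, with an addition-like approach followed by a fragmentation-like departure. The forecaster judged that the transition state would be central, because the forming bond should be advanced at the saddle and C8-C6 should be only partly stretched. The forecaster reasoned from the ring of four atoms and the two breaking bonds to a blind figure for the barrier.

Now we walk the path itself, starting from the reactant end. What follows is electronic energy at B3LYP-D3(BJ)/def2-SVP in the gas phase wherever nothing else is named, with each barrier counted from the minimum at the reactant end of the path. Bond orders are Wiberg bond orders in the IAO basis. On the climb our eyes go to C6-O4, C8-C6 and C5-O4: 25% into the stretch of the path in which the bonds change, the electronic energy at B3LYP-D3(BJ)/def2-SVP in the gas phase stands at 34.8 kcal/mol above the minimum at the reactant end of the path; C6-O4 is 1.77 Å long (bond order 0.40), C8-C6 is 1.58 Å long (0.86), C5-O4 is 1.78 Å long (0.67).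

Where on this stretch does the top of the climb lie? The transition state lies at 43% of the stretch of the path in which the bonds change. As for that place on the path, the blind forecast that the transition state would be central holds: judged by how far the bond changes have come, the transition state is central. And how high is the top? For the saddle the calculation finds a barrier in electronic energy above the minimum at the reactant end of the path at B3LYP-D3(BJ)/def2-SVP in the gas phase that comes to 47.2 kcal/mol. Beside it stands a barrier in electronic energy above the minimum at the reactant end of the path at ωB97M-V/def2-TZVP//B3LYP-D3(BJ)/def2-SVP in the gas phase that comes to 51.7 kcal/mol. On the height of the saddle, the blind forecast of 47.0 kcal/mol for the barrier in electronic energy above the minimum at the reactant end of the path at B3LYP-D3(BJ)/def2-SVP in the gas phase was 0.2 kcal/mol too low, which counts as a hit.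

Do the bonds change together or one after the other? We take the bond that forms and the carbon-carbon bond that breaks, and we ask where each passes its midpoint. C6-O4 reaches half of its change at 38% of the stretch of the path in which the bonds change, and C8-C6 reaches half of its change at 55% of that stretch. The blind forecast that C6-O4 would change before C8-C6 along the path holds: along the path C8-C6 lags behind C6-O4. The other breaking bond, the one between C5 and O4, belongs in the same comparison. Along the path C5-O4 and C6-O4 change together. Along the path C8-C6 lags behind C5-O4. Concerning the stages, the blind forecast that the path would run in two stages does not hold: along the path the bonds change in one stage.

What does the ring look like on the other side of the saddle? We go back to the same atoms and watch the carbon-carbon bond that is breaking, along with the two bonds at O4. In the ring we now find this: 74% into the stretch of the path in which the bonds change, the electronic energy at B3LYP-D3(BJ)/def2-SVP in the gas phase stands at 25.2 kcal/mol above the minimum at the reactant end of the path; C6-O4 is 1.39 Å long (bond order 0.95), C8-C6 is 2.18 Å long (0.18), C5-O4 is 2.44 Å long (0.01). The point at 74% of that stretch is not the path's end: its energy stands 38.5 kcal/mol above the minimum at the product end of the path. The calculation gives a reaction energy of -13.3 kcal/mol in electronic energy between the minima at the two ends of the path at B3LYP-D3(BJ)/def2-SVP in the gas phase. With the geometries unchanged, a better level, ωB97M-V/def2-TZVP, gives this step a reaction energy of -6.2 kcal/mol.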